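`CC(C)[O:7][CH2:4][CH3:5]`

An isopropyl group sits on one side of the oxygen O7 in this ether and an ethyl group on the other, with C4 as the methylene carbon on oxygen and C5 as the methyl end: `CC(C)[O:7][CH2:4][CH3:5]>>CC(C)[O+:7]=[CH-:4].[CH4:5]`.

What changes in this step is this: a carbon-hydrogen bond forms, a carbon-carbon bond breaks, a carbon-hydrogen bond breaks and a carbon-oxygen single bond becomes a double bond; the class of this step holds steps that start from one molecule, taken from two public data sets and computed anew, that share one pattern of such changes with it. Of a structure only the changing bonds, and which of them have an atom in common, decide on membership; 10 non-hydrogen atoms is the largest member's size.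

The ether `[CH3:5][CH2:4][O:7]C(C)C` is ethyl isopropyl ether, a neutral open-chain molecule, and it is the one molecule going in. O7 is bonded to C4 and to the methine carbon of the isopropyl group, which carries two methyl groups and one hydrogen. C4 carries two hydrogens, H4 being one of them, along with C5 and O7. C5 carries three hydrogens besides its bond to C4. The reacting atoms all lie in the ethyl group and on the oxygen next to it. C4-H4 breaks and C5-C4 breaks, both at the same carbon, and C5-H4 forms. C4-O7 rises to a double bond. At the saddle point, H4, C4 and C5 form a ring of three atoms, and O7 lies outside it. C5 ends with four hydrogens, the former H4 among them, as methane, `C`. What is new in `[CH-:4]=[O+:7]C(C)C` is the pair of formal charges: minus on C4, which bears a single hydrogen, and plus on O7.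

B3LYP-D3(BJ)/def2-SVP for energies, geometries and harmonic frequencies alike, an ideal gas at 298.15 K and 1 atm; in this class one molecule passes through the saddle point, and barriers count from the minimum at the reactant end of the path. To the electronic barrier are added the changes in zero-point energy and thermal enthalpy and the entropy term, which is minus the temperature times the change in entropy. This step's barrier: 82.6 kcal/mol in electronic energy, 76.5 kcal/mol in free energy; the correction is -6.1 kcal/mol. The entropy term alone comes to -1.4 kcal/mol: a single molecule keeps its translation and nearly all its rotation on the way to the saddle point. 199 steps counted for the class: a median correction of -4.2 kcal/mol, four in five between -6.1 kcal/mol and -3.2 kcal/mol; this step's correction lies at the lower end of that range. With only the electronic barrier of a further step in hand: take off 4.2 kcal/mol, keep 1.9 kcal/mol as margin; at least four of five counted steps lay inside. The rule's answer for this step is 78.4 kcal/mol, the calculated barrier 76.5 kcal/mol; they part by 1.9 kcal/mol: inside the margin.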